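A: The step is `CCC[C:1]1=[C:5](OC)[CH2:3][O:6][C:8](=O)[CH2:7]1>>CCC[C:1]([C:5](OC)=[CH2:3])=[CH2:7].O=[C:8]=[O:6]`. Two bonds have to break, C7-C8 and C3-O6, and no bond forms between atoms that start out unbonded.

B: Where do those two bonds stand in the reactant?

A: Both are ring bonds. The ring has six atoms, in the order C1, C5, C3, O6, C8 and C7. C1 carries the propyl group, C5 carries the methoxy group, and C8 carries a carbonyl oxygen outside the ring. C1 and C5 share the one carbon-carbon double bond of the ring.

B: What does C8 keep when C7-C8 breaks?

A: It keeps its carbonyl oxygen and O6, and those three atoms are the carbon dioxide on the right of the arrow. O6-C8 rises to a double bond.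

B: And the four carbons that remain?

A: C7, C1, C5 and C3 make up an open chain, the diene. C7-C1 rises to a double bond. C5-C3 rises to a double bond. C1-C5 drops to a single bond. C7 and C3 are methylene carbons of the ring as drawn, and they are the two methylene ends of the diene.

B: Do the two substituents take part?

A: The propyl group stays on C1 and the methoxy group stays on C5, and these two carbons are the inner carbons of the diene. Count the ring bonds: all six change, two by breaking and four in their bond order.

B: How high is the climb to the saddle point of that reorganisation?

A: No structure was relaxed in a solvent: each number there rests on single points at the gas-phase geometries and is set against the gas phase; energies are electronic, at B3LYP-D3(BJ)/def2-SVP, the barrier counted from the minimum at the reactant end of the path; 0.5 kcal/mol or less counts as about the same.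

B: Both breaking bonds, C7-C8 and C3-O6, stand in the ring as drawn.

A: For this step the calculation finds a barrier of 36.2 kcal/mol in the gas phase.

B: In acetonitrile the conductor-like model lowers the barrier by 3.6 kcal/mol and SMD lowers it by 3.0 kcal/mol.

A: In toluene the conductor-like model lowers the barrier by 1.8 kcal/mol and SMD lowers it by 1.3 kcal/mol.

B: Acetonitrile leaves the barrier 1.8 kcal/mol below where toluene leaves it, both in the conductor-like model.

A: Charges are IAO charges.

B: The labelled atoms are the six ring atoms C1, C5, C3, O6, C8 and C7, and at them C7-C8 and C3-O6 break, C7-C1, C5-C3 and O6-C8 rise to double bonds, and C1-C5 drops to a single bond.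

A: The labelled atoms bear 0.30 e more charge, whatever its sign, at the transition state than at the reactant end of the path. Of every 100 steps computed alike whose labelled atoms bear over 0.10 e more charge, signs aside, at the transition state, acetonitrile in the conductor-like model lowers the barrier in 64, leaves it about the same in 20 and raises it in 16: this step is one of the 64 with the lower barrier; in SMD acetonitrile lowers this step's barrier.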